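`C[C:9](=[O:3])[C@H:1](c1ccncc1)[SiH3:8]>>C/[C:9]([O:3][SiH3:8])=[CH:1]/c1ccncc1`

`C[C:9](=[O:3])[C@@H:1](c1ccoc1)[SiH3:8]>>C/[C:9]([O:3][SiH3:8])=[CH:1]/c1ccoc1`

As drawn, from left to right, either reaction is a 1,3-shift of a silyl group from carbon to oxygen.

Handedness aside, the single change between the two structures is the ring on C1. The 4-pyridyl member has a six-membered ring holding one nitrogen, attached through the carbon opposite that nitrogen. The 3-furyl member has a five-membered ring holding one oxygen, attached through a ring carbon that has no bond to that oxygen. Everything else in the drawings is the same in both, except that the starting molecules are drawn with opposite configurations at C1, which does not affect the barriers. Each starting molecule is a methyl ketone with a silyl group on the carbon next to the carbonyl: C9 is the carbonyl carbon, double-bonded to O3 and carrying the methyl group, and C1 is bonded to C9, to Si8, to one hydrogen and to the ring. In both reactions the Si8-O3 bond forms and the Si8-C1 bond breaks. C1-C9 rises to a double bond, and C9-O3 drops to a single bond. The changed ring sits directly on a reacting atom, C1, the carbon that gives up silicon. Each product is a silyl enol ether: C1 keeps its hydrogen and its ring, and C9 keeps its methyl group and now holds O3, which carries the silyl group.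

A barrier means, for both members, the height above the reactant at its lowest located minimum; the level and the medium stay the same throughout: B3LYP-D3(BJ)/def2-SVP, in the gas phase; one set of geometries, from B3LYP-D3(BJ)/def2-SVP, serves both kinds of energy, and the harmonic frequencies come from there too; no lower barrier is named where the two lie within 1.0 kcal/mol; 298.15 K and 1 atm, ideal gas, are the conditions of the free energies. The 4-pyridyl member comes to a barrier of 30.6 kcal/mol in electronic energy, the 3-furyl member to one of 31.9 kcal/mol; the 4-pyridyl member's is the lower by 1.3 kcal/mol. In free energy one finds a barrier of 31.1 kcal/mol for the 4-pyridyl member and of 32.3 kcal/mol for the 3-furyl member: the two lie 1.2 kcal/mol apart, and the 4-pyridyl member has the lower barrier. Going from electronic energy to free energy, the barrier of the 4-pyridyl member moves by +0.5 kcal/mol, that of the 3-furyl member by +0.4 kcal/mol; the gap, the 3-furyl member's barrier less the 4-pyridyl member's, goes from +1.3 kcal/mol to +1.2 kcal/mol: a move of 0.1 kcal/mol. Across 196 counted pairs of 185 reactions in this class, the sizes of the moves have these medians: 0.4 kcal/mol for a barrier, 0.5 kcal/mol for a gap; for eight of ten gaps the move is 0.9 kcal/mol or less; where the gap is called in electronic energy, in 127 pairs, the order holds in free energy in 105, turns in none and is too close to call in 22; this pair is one of those counted. Turning to a further pair of the class, carry the gap over from electronic energy to free energy unchanged and allow 0.9 kcal/mol, which covers eight cases of ten; a barrier by itself moves by 0.4 kcal/mol in the median, no further than a gap (0.5 kcal/mol); these numbers are on the change of the kind of energy alone, not on how true the harmonic treatment is. Here the gap moves by 0.1 kcal/mol, which is within the allowance of 0.9 kcal/mol; the pair's order holds: the 4-pyridyl member has the lower barrier in electronic energy and in free energy.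

How often such an estimate holds was counted on some computed cases of the class; for further cases it may hold less often.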